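`Br[c:9]1[n:6][n:4][cH:2][n:7][n:5]1.C[C:11]#[CH:1]>>C[C:11]1=[CH:1][C@H:2]2[N:4]=[N:6][C@:9]1(Br)[N:5]=[N:7]2`

`Br[c:9]1[n:6][n:4][cH:2][n:7][n:5]1.[CH:11]#[CH:1]>>Br[C@@:9]12[N:6]=[N:4][C@@H:2]([N:7]=[N:5]1)[CH:1]=[CH:11]2`

One class holds both reactions shown: taken from left to right as drawn, either one is a Diels-Alder reaction of an azine with an alkyne.

The single change between the two structures is the group on C11: a methyl group in the methyl member, a hydrogen atom in the hydrogen member. Each left-hand side holds two molecules. One is a six-membered ring of four nitrogen atoms and two carbon atoms, with a bromine atom on one of the carbons. The other is an alkyne: propyne in the methyl member, acetylene in the hydrogen member. Each right-hand side holds one bicyclic molecule, in which three bridges of two atoms each join C9, the carbon that bears bromine, to C2. For both members, the right-hand side has two new bonds, C9-C11 and C2-C1. The triple bond C11-C1 of the left-hand side is a double bond on the right. In the former ring, C9-N5, C9-N6, N7-C2 and N4-C2 are drawn as single bonds on the right, and N5-N7 and N6-N4 as double bonds. The changed group stands directly on C11 on each side, on an atom whose bonds change. On the right-hand side, C11 is bonded to C9.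

Both reaction energies are defined alike: the difference between the separate, relaxed molecules of the two sides, with the left-hand side subtracted; the four reaction energies are electronic energies, computed for the gas phase; structures are not part of the comparison: reactants and products are those optimised at B3LYP-D3(BJ)/def2-SVP for both levels; lower means further towards the negative; at 1.0 kcal/mol or less apart, two reaction energies are too close to call.

At B3LYP-D3(BJ)/def2-SVP, -39.8 kcal/mol is computed as the reaction energy of the methyl member, -41.7 kcal/mol as that of the hydrogen member; the difference comes to 1.9 kcal/mol, and the lower value belongs to the hydrogen member.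

Taken at ωB97M-V/def2-TZVP, the reaction energy is -40.1 kcal/mol in the methyl member's case and -41.5 kcal/mol in the hydrogen member's; the two differ by 1.4 kcal/mol, with the hydrogen member the lower.

Subtracting the methyl member's reaction energy from the hydrogen member's gives the energy of a formal exchange: the hydrogen member's reaction forwards, the methyl member's backwards.

On going from B3LYP-D3(BJ)/def2-SVP to ωB97M-V/def2-TZVP the reaction energy of the methyl member shifts by -0.3 kcal/mol, the one of the hydrogen member by +0.2 kcal/mol; that takes the difference from -1.9 kcal/mol to -1.4 kcal/mol: a change of 0.5 kcal/mol.

For 100 counted pairs from 84 reactions of the class, the median sizes are 1.0 kcal/mol for the shift of a reaction energy and 0.9 kcal/mol for the change of a difference; in eight pairs out of ten the change stays at 1.2 kcal/mol or less; ranking is possible at B3LYP-D3(BJ)/def2-SVP for 82 pairs: at ωB97M-V/def2-TZVP the ranking comes out the same in 71, opposite in none, too close to call in 11; this pair is one of the pairs counted for the class.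

For one more pair from the class, no correction is applied: the difference at B3LYP-D3(BJ)/def2-SVP is taken over at ωB97M-V/def2-TZVP, and eight times out of ten that misses by 1.2 kcal/mol or less; the lower member stays the lower in 71 of 82 pairs that can be ranked; single reaction energies are shifted more, but less than twice as much: 1.0 kcal/mol against 0.9 kcal/mol in the median; the accuracy of either level is not what these counts test.

This pair's own difference changes by 0.5 kcal/mol between the two settings, within the rule's 1.2 kcal/mol; the hydrogen member stays the lower member, at B3LYP-D3(BJ)/def2-SVP and at ωB97M-V/def2-TZVP.

How often such an estimate holds was counted on some computed cases of the class; for further cases it may hold less often.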